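`N[C:8](=[O:7])/[C:1](O)=[CH:6]/O`

One bond has to be made and none has to be broken outright: C6-O7 forms, and with it the chain O7, C8, C1, C6 closes into a ring of four atoms. The open-chain reactant is `N[C:8](=[O:7])/[C:1](O)=[CH:6]/O`. In it the carbonyl oxygen O7 is doubly bonded to C8, which also carries the amino group. C8 is singly bonded to C1, which bears a hydroxyl group. C1 is doubly bonded to C6, which bears one hydrogen and a second hydroxyl group. The product is `N[C:8]1=[C:1](O)[C@@H:6](O)[O:7]1`. There O7 is a ring member with two single bonds, and C6 has become a stereocentre with four single bonds. As the ring closes, the drawn multiple bonds shift along the chain by one position. C8-O7 drops to a single bond, C8-C1 rises to a double bond, and C1-C6 drops to a single bond. The whole reaction reads `N[C:8](=[O:7])/[C:1](O)=[CH:6]/O>>N[C:8]1=[C:1](O)[C@@H:6](O)[O:7]1`.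

Three questions are open. How high does the energy stand where O7 and C6 are still apart? Where on the path does the transition state lie? Do the four bond changes run in one stage or in several?

To follow the path, two conventions are needed. For the energies, the level is B3LYP-D3(BJ)/def2-SVP in the gas phase and the energies are given in electronic energy, unless something else is named; a barrier is counted from the minimum at the reactant end of the path. For the bonding, the bond orders are of Wiberg's kind, in the IAO basis and the charges are IAO charges.

The quantity to watch throughout is the distance between O7 and C6, the two ends of the four-atom chain, along with the bond order between them. The walk begins on the reactant side of the top. In the calculation, 26% into the stretch of the path in which the bonds change, the electronic energy at B3LYP-D3(BJ)/def2-SVP in the gas phase stands at 50.0 kcal/mol above the minimum at the reactant end of the path; C6-O7 is 2.15 Å long (bond order 0.20).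

The next thing to ask is where the new bond stands midway between its starting and its final value. The calculation finds that C6-O7 reaches half of its change at 51% of the stretch of the path in which the bonds change. The position of the top of the profile comes next, and the transition state comes at 57% of that stretch. Measured on the bonds themselves, judged by how far the bond changes have come, the transition state is central. On the question of sequence, along the path the bonds change in one stage.

At the top, the height of the climb is the number of interest. The calculation gives a barrier of 56.4 kcal/mol in electronic energy above the minimum at the reactant end of the path at B3LYP-D3(BJ)/def2-SVP in the gas phase. A single-point energy on the same geometries gives a barrier of 54.6 kcal/mol in electronic energy above the minimum at the reactant end of the path at ωB97M-V/def2-TZVP//B3LYP-D3(BJ)/def2-SVP in the gas phase.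

Beyond the top the same pair of atoms remains the thing to look at, now on the product side of the ring closure. There the calculation shows that 74% into the stretch of the path in which the bonds change, the electronic energy at B3LYP-D3(BJ)/def2-SVP in the gas phase stands at 54.7 kcal/mol above the minimum at the reactant end of the path; C6-O7 is 1.75 Å long (bond order 0.64).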